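`O=[S@:1](c1c(F)c(F)c(F)c(F)c1F)[O:3][CH2:9][CH:2]=[CH2:5]`

The sulfur atom S1 carries three groups in the drawing: a pentafluorophenyl ring, a doubly bonded oxygen and O3. O3 is joined to the methylene carbon C9 of an allyl chain, C9 is joined to C2, and C2 is double-bonded to the terminal carbon C5. The reaction as drawn is `O=[S@:1](c1c(F)c(F)c(F)c(F)c1F)[O:3][CH2:9][CH:2]=[CH2:5]>>O=[S@@:1](c1c(F)c(F)c(F)c(F)c1F)([CH2:5][CH:2]=[CH2:9])=[O:3]`.

On the right of the arrow, the allyl chain is attached to sulfur through its other end. C5-S1 forms and C9-O3 breaks. O3-S1 rises to a double bond, C2-C9 rises to a double bond, and C5-C2 drops to a single bond. At the transition state the reacting atoms form a ring of five atoms.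

The step drawn here, read from left to right, is a [2,3] rearrangement of an allyl sulfinate to an allyl sulfone.

How high is the saddle point of this step? And does that height depend on the kind of energy quoted, or on where the count starts?

A height needs a convention. Barriers are counted from the reactant at its lowest located minimum; unless something else is named they are given in electronic energy, in the gas phase, at ωB97M-V/def2-TZVP//B3LYP-D3(BJ)/def2-SVP. On that footing the calculation finds a barrier of 37.8 kcal/mol in electronic energy above the reactant at its lowest located minimum at ωB97M-V/def2-TZVP//B3LYP-D3(BJ)/def2-SVP in the gas phase.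

What do the vibrations of the molecule do to this figure? The next kind of energy counts the zero-point vibrations, and the step then has a barrier of 36.6 kcal/mol in electronic energy with zero-point energy above the reactant at its lowest located minimum at ωB97M-V/def2-TZVP//B3LYP-D3(BJ)/def2-SVP in the gas phase. The enthalpy gives a barrier of 36.3 kcal/mol in enthalpy above the reactant at its lowest located minimum at ωB97M-V/def2-TZVP//B3LYP-D3(BJ)/def2-SVP in the gas phase.

The next quantity is the one that enters the rate of a step: the work of reaching the saddle point once heat and entropy are both counted. In the harmonic treatment the step has a barrier of 37.4 kcal/mol in free energy (harmonic, 1 atm) above the reactant at its lowest located minimum at ωB97M-V/def2-TZVP//B3LYP-D3(BJ)/def2-SVP in the gas phase. Going from electronic energy to free energy (harmonic, 1 atm) at B3LYP-D3(BJ)/def2-SVP in the gas phase moves the barrier, counted from the reactant at its lowest located minimum, by 0.4 kcal/mol, which counts as about the same.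

Does the treatment of the low vibrational modes matter here? Handling them after Grimme gives a barrier of 37.0 kcal/mol in free energy (low modes after Grimme, 1 atm) above the reactant at its lowest located minimum at ωB97M-V/def2-TZVP//B3LYP-D3(BJ)/def2-SVP in the gas phase. And the standard state? The other one gives a barrier of 37.4 kcal/mol in free energy (harmonic, 1 M) above the reactant at its lowest located minimum at ωB97M-V/def2-TZVP//B3LYP-D3(BJ)/def2-SVP in the gas phase in the harmonic treatment and a barrier of 37.0 kcal/mol in free energy (low modes after Grimme, 1 M) above the reactant at its lowest located minimum at ωB97M-V/def2-TZVP//B3LYP-D3(BJ)/def2-SVP in the gas phase with the Grimme treatment.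

From where else can the count start? The path of this step begins at a minimum of its own on the reactant side, and that makes a second zero for the same saddle point. This zero yields a barrier of 34.1 kcal/mol in electronic energy above the minimum at the reactant end of the path at ωB97M-V/def2-TZVP//B3LYP-D3(BJ)/def2-SVP in the gas phase.

Where does the step lead?

The step has a reaction energy of -10.1 kcal/mol in electronic energy between the minima at the two ends of the path at ωB97M-V/def2-TZVP//B3LYP-D3(BJ)/def2-SVP in the gas phase.

The path shows a reaction energy of 4.0 kcal/mol in electronic energy between the minima at the two ends of the path at B3LYP-D3(BJ)/def2-SVP in the gas phase.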